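We begin with the groups that flank each axis, and the first drawing on the board is `c1[c:2](C)[c:6]([cH:7]cc1)-[n:8]1[c:4](=O)c(CCCC)c(c2ccc[n:5][c:1]21)O`, molecule A. Of the four atoms beside the axis of molecule A, C1 belongs to a fused ring, C4 bears a carbonyl oxygen, C2 bears a methyl group and C7 bears a hydrogen. The fused ring holds a pyridine nitrogen, N5, bonded directly to C1, while the ring carrying C4 also bears a butyl chain and a hydroxyl group. The neural network potential OrbMol v2 supplied both energies and geometries. Next we draw `c1c([c:15](C)[c:14](-[n:9]2[c:16](=O)n(c3ccc[n:12][c:13]23)CC=C)[cH:10]c1)Cl`, molecule B. Next to the axis of molecule B, C15 bears a methyl group, C10 bears a hydrogen, C13 belongs to a fused ring and C16 bears a carbonyl oxygen. Here N12 is bonded to C13, an allyl group sits on the other nitrogen of the ring holding C16, and a chlorine atom sits on the carbon beside C15. Last comes `n1(n([c:18](=O)[c:17](-[c:20]2[cH:24]n(c3[c:21]2cccc3)C(=O)C)[c:19]1[CH3:22])C(=O)c1ccccc1)C(=O)c1ccccc1`, molecule C. Around C17-C20 of molecule C, C19 bears a methyl group, C18 bears a carbonyl oxygen, C21 belongs to a fused ring and C24 bears a hydrogen. C17 belongs to a pyrazolone ring whose nitrogens each carry a benzoyl group, and C20 belongs to an indole with an acetyl group on its nitrogen. The axis of molecule C joins carbon to carbon, whereas the other axes join nitrogen to carbon. The step, each time, is a turn about the bond linking two aromatic rings, through the flat form. How do these barriers rank?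

Before we answer, we walk each molecule to its saddle point and write down who meets whom. Going through the plane brings C1 of molecule A past C7 and C4 past C2. The twist about N8-C6 of molecule A reads 9° at the top of the barrier, against about 90° in the starting form and about 85° in the final form. We mark N5 and C7, whose hydrogen is H7, on the drawing. On the edge where C1 of molecule A faces C7, the closest contact at the top of the barrier is N5···H7 at 2.16 Å. Going through the plane brings C13 of molecule B past C10 and C16 past C15. The twist of one ring against the other of molecule B is about 60° in the starting form, 8° at the top of the barrier and about 60° in the final form. We mark N12 and C10 in the same way, with H10 sitting on C10. Where C13 of molecule B passes C10, the nearest approach is N12···H10 at 1.97 Å. Going through the plane brings C19 of molecule C past C24 and C18 past C21. In the starting form the twist of one ring against the other of molecule C is about 45°, at the top of the barrier 3°, in the final form about 55°. Now H22 belongs to the methyl group on C19, and H24 sits on C24. Where C19 of molecule C passes C24, H22···H24 closes to 2.07 Å at the top of the barrier. We also count ring sizes at each axis: molecule A joins six-membered rings, molecule B joins a five-membered ring to a six-membered ring, and molecule C joins five-membered rings. The pairings differ as well, with the methyl group facing a carbonyl carbon in molecule A and molecule B, and a ring carbon bearing hydrogen in molecule C.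

Now we turn to the energies. Barriers count from the first minimum, as gas-phase electronic energy. We write down a saddle point 29.7 kcal/mol above the start for molecule A. Each barrier comes from one starting conformer only. Beside it we put a 20.5 kcal/mol barrier for molecule B. Then we add a climb of 5.7 kcal/mol to the saddle point for molecule C. The barriers rise in the order molecule C, molecule B, molecule A. The end of molecule A lies at 0.1 kcal/mol against the start, which counts as level. The end minus the start of molecule B is 0.0 kcal/mol, too little to call one the lower. The end minus the start of molecule C comes to 0.4 kcal/mol, and the two count as level. The potential was trained to match ωB97M-V with def2-TZVPD. We look back along the board at the ring pairs and the groups around each axis. These are different molecules, so a gap in barrier need not come from the axis alone. We also keep in view the direction each ring turned on its way through the plane. A single saddle point was computed for each molecule, and more may exist.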